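`COc1ccc([C:3]2=[CH:5][C:2](=[O:1])[C:10](=[O:4])[O:8]2)cc1`

Two bonds have to break: O8-C10 and C10-C2. Both of them are bonds to C10, the ring carbon that carries O4, and C10 leaves the five-membered ring of `COc1ccc([C:3]2=[CH:5][C:2](=[O:1])[C:10](=[O:4])[O:8]2)cc1` with O4 as `[C-:10]#[O+:4]`. C10-O4 ends as the triple bond of that small molecule. What has to happen to the atoms left behind? O8-C3 rises to a double bond. C5-C3 drops to a single bond. C2-C5 rises to a double bond. The open chain that results is `COc1ccc(C(=O)C=C=O)cc1`. As drawn, from left to right, this step is a loss of carbon monoxide from a furan-2,3-dione to an alpha-oxoketene.

A careful reader of any barrier asks at once where the geometry came from. The saddle point and the minima on both sides were optimised at B3LYP-D3(BJ)/def2-SVP in the gas phase, and B3LYP/def2-SVP and M06-2X/6-31G(d) are single points on those geometries. Three questions are open. How far does the number differ from level to level? In which direction? What height stands at each level? Unless something else is named, an energy here is an electronic energy at B3LYP-D3(BJ)/def2-SVP in the gas phase, and a barrier is counted from the reactant at its lowest located minimum.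

Take the shifts one level at a time. The first single point keeps the basis set. Set against B3LYP-D3(BJ)/def2-SVP, B3LYP/def2-SVP//B3LYP-D3(BJ)/def2-SVP moves the barrier, counted from the reactant at its lowest located minimum, by 0.3 kcal/mol, which counts as about the same, both in electronic energy in the gas phase. The next level to examine carries another functional and another basis set. Set against B3LYP-D3(BJ)/def2-SVP, M06-2X/6-31G(d)//B3LYP-D3(BJ)/def2-SVP raises the barrier, counted from the reactant at its lowest located minimum, by 2.4 kcal/mol, both in electronic energy in the gas phase.

A shift leaves the third question open, and only the heights can settle what the step costs at each level. For the optimised structures themselves, the calculation gives a barrier in electronic energy above the reactant at its lowest located minimum at B3LYP-D3(BJ)/def2-SVP in the gas phase that comes to 29.2 kcal/mol. The first single point yields a barrier in electronic energy above the reactant at its lowest located minimum at B3LYP/def2-SVP//B3LYP-D3(BJ)/def2-SVP in the gas phase that comes to 29.5 kcal/mol. The second single point yields a barrier in electronic energy above the reactant at its lowest located minimum at M06-2X/6-31G(d)//B3LYP-D3(BJ)/def2-SVP in the gas phase that comes to 31.6 kcal/mol.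

A barrier still says nothing about the two ends of the step, and those need their own question. What separates `COc1ccc(C2=CC(=O)C(=O)O2)cc1` from `COc1ccc(C(=O)C=C=O)cc1` and `[C-]#[O+]` once the two products stand apart? The optimised minima carry a 23.5 kcal/mol reaction energy in electronic energy between the separate, relaxed molecules of the two sides at B3LYP-D3(BJ)/def2-SVP in the gas phase. The first single point brings a 20.5 kcal/mol reaction energy in electronic energy between the separate, relaxed molecules of the two sides at B3LYP/def2-SVP//B3LYP-D3(BJ)/def2-SVP in the gas phase. The second single point brings a 21.1 kcal/mol reaction energy in electronic energy between the separate, relaxed molecules of the two sides at M06-2X/6-31G(d)//B3LYP-D3(BJ)/def2-SVP in the gas phase.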